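What do the drawn structures say before any energy is asked for? In `C/[C:5](O)=[C:6](\O)[CH:4](O)[CH:7]=O` C5 carries a methyl group and a hydroxyl group and is joined by a double bond to C6, which bears a hydroxyl group of its own. C6 is bonded to C4, a carbon with one hydrogen and one hydroxyl group, and C4 holds the aldehyde carbon C7. In `C[C:5](O)([CH:7]=O)/[C:6](O)=[CH:4]\O` the aldehyde group stands on C5.

Which bonds have to change for that? C4-C7 breaks and C5-C7 forms. C6-C5 drops to a single bond and C4-C6 rises to a double bond. The aldehyde group thus moves from one end of the three-carbon unit C4, C6, C5 to the other. At the saddle point the reacting atoms C4, C6, C5 and C7 form a ring of four atoms.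

The saddle point and the minima on both sides were optimised at B3LYP-D3(BJ)/def2-SVP in the gas phase; each of the other levels is a single point on those structures. What has to be fixed before a barrier means anything? The convention: barriers are counted from the minimum at the reactant end of the path; unless something else is named they are given in electronic energy, in the gas phase, at B3LYP-D3(BJ)/def2-SVP.

How much does the barrier of this one step depend on the level named beside it? Which way does each change of level move it, and by how much? Taking one level after the other, set against B3LYP-D3(BJ)/def2-SVP, M06-2X/def2-TZVP//B3LYP-D3(BJ)/def2-SVP moves the barrier, counted from the minimum at the reactant end of the path, by 0.7 kcal/mol, which counts as about the same, both in electronic energy in the gas phase. For the second of them, set against B3LYP-D3(BJ)/def2-SVP, ωB97M-V/def2-TZVP//B3LYP-D3(BJ)/def2-SVP moves the barrier, counted from the minimum at the reactant end of the path, by 0.3 kcal/mol, which counts as about the same, both in electronic energy in the gas phase.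

And how high is the barrier itself under each name? In the same order of levels, keeping the structures of the saddle point and of the minima on both sides as B3LYP-D3(BJ)/def2-SVP gave them, the barrier in electronic energy above the minimum at the reactant end of the path in the gas phase is 48.3 kcal/mol at B3LYP-D3(BJ)/def2-SVP, 47.6 kcal/mol at M06-2X/def2-TZVP and 48.0 kcal/mol at ωB97M-V/def2-TZVP.

What separates the two ends of the path? The calculation finds a 1.0 kcal/mol reaction energy in electronic energy between the minima at the two ends of the path at B3LYP-D3(BJ)/def2-SVP in the gas phase. Next comes a 1.3 kcal/mol reaction energy in electronic energy between the minima at the two ends of the path at M06-2X/def2-TZVP//B3LYP-D3(BJ)/def2-SVP in the gas phase. The third value is a 1.2 kcal/mol reaction energy in electronic energy between the minima at the two ends of the path at ωB97M-V/def2-TZVP//B3LYP-D3(BJ)/def2-SVP in the gas phase.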